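A: The bonds to make and break in `CN(C)C(=O)[C:5]1([Se@:1](C)=[O:4])CC[CH2:8]1>>CN(C)C(=O)[C:5]1=[CH:8]CC1.C[Se:1][OH:4]` are these: H8-O4 forms, H8-C8 breaks and C5-Se1 breaks.

B: Where do those atoms stand in the reactant?

A: C5 belongs to a ring of four carbons. It bears the dimethylamide group and Se1. Se1 carries a methyl group and O4. C8 is a ring neighbour of C5, and H8 is one of the hydrogens on C8.

B: And on the product side?

A: The ring keeps its four carbons, and C8-C5 rises to a double bond. Se1-O4 drops to a single bond. The fragment `C[Se:1][OH:4]` holds Se1, O4 and H8, and `CN(C)C(=O)C1=CCC1` keeps the dimethylamide group.

B: What is the step, then?

A: The step drawn here, read from left to right, is a selenoxide syn elimination.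

B: The reacting atoms C5, Se1, O4, H8 and C8 form a ring of five atoms at the transition state in the calculation.

A: Then we can follow the path. What follows is electronic energy at B3LYP-D3(BJ)/def2-SVP in the gas phase, with each barrier counted from the minimum at the reactant end of the path, wherever nothing else is named. The bond orders are of Wiberg's kind, in the IAO basis.

B: Look at H8, between C8 and O4, and at Se1 on C5: where do those bonds stand at a point on the climb?

A: In the calculation, at 24% of the stretch of the path in which the bonds change, the electronic energy at B3LYP-D3(BJ)/def2-SVP in the gas phase is 8.4 kcal/mol above the minimum at the reactant end of the path, with H8-O4 at 1.88 Å (bond order 0.07), H8-C8 at 1.11 Å (0.86), C5-Se1 at 2.35 Å (0.62).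

B: Where does the transition state lie?

A: On this path, the transition state comes at 56% of the stretch of the path in which the bonds change. Judged by how far the bond changes have come at the transition state, 49% on average (under 40% early, over 60% late), the transition state is central; the per cent of the stretch says where it lies on the way, which is another measure.

B: How high does it stand?

A: The climb comes out as an 18.0 kcal/mol barrier at B3LYP-D3(BJ)/def2-SVP in the gas phase, in electronic energy, above the minimum at the reactant end of the path. Beside it stands a 27.3 kcal/mol barrier at ωB97M-V/def2-TZVP//B3LYP-D3(BJ)/def2-SVP in the gas phase, in electronic energy, above the minimum at the reactant end of the path.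

B: Do H8-C8 and H8-O4 change together or one after the other?

A: Along the path H8-C8 and H8-O4 change together. The path runs in one stage.

B: Which of those two has come further at the transition state?

A: H8-C8 and H8-O4 are about equally far along at the transition state.

B: And C5-Se1, where does it reach the middle of its change?

A: C5-Se1 reaches half of its change at 54% of the stretch of the path in which the bonds change.

B: Now the far side of the saddle point: where do H8-O4, H8-C8 and C5-Se1 stand there?

A: Along the computed path, at 96% of the stretch of the path in which the bonds change, the electronic energy at B3LYP-D3(BJ)/def2-SVP in the gas phase is 2.8 kcal/mol above the minimum at the reactant end of the path, with H8-O4 at 0.99 Å (bond order 0.80), H8-C8 at 1.89 Å (0.07), C5-Se1 at 2.87 Å (0.07). From the point at 96% of that stretch the energy has 6.0 kcal/mol yet to fall to the minimum at the product end of the path. The step has a reaction energy of -3.2 kcal/mol at B3LYP-D3(BJ)/def2-SVP in the gas phase, in electronic energy, between the minima at the two ends of the path.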